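The bonds to be made and broken are named by atom label in the reaction as drawn: `C1O[C@H:6]1[C@@H:1]1N[C@@H:8]1[CH3:4]>>C1O[C:6]1=[CH:1]N[CH:8]=[CH2:4].[H][H]`. In this step, as in every member of its class, a hydrogen-hydrogen bond forms, a carbon-carbon bond breaks, two carbon-hydrogen bonds break and two carbon-carbon single bonds become double bonds; the members are steps that start from one molecule, all from two public data sets and recomputed here. Membership goes by the changing bonds and by which of them share an atom, not by what else the molecule bears; the largest member has 8 non-hydrogen atoms.

The reactant is one molecule built from two three-membered rings. One ring holds C1, C8 and a nitrogen bearing a hydrogen; the other holds C6, an oxygen and a methylene carbon. C1 and C6 are bonded to each other, and each carries one hydrogen beyond its ring bonds; on C6 that hydrogen is H6. C8 carries a hydrogen and the methyl carbon C4, and H4 is one of the three hydrogens of that methyl group. The carbons C4, C8, C1 and C6 thus make a chain, with H4 and H6 at its two ends. C4-H4 breaks, C6-H6 breaks and H4-H6 forms. C8-C1 breaks, and the ring holding the nitrogen opens. C4-C8 rises to a double bond, and C1-C6 rises to a double bond. At the saddle point the reacting atoms H4, H6, C6, C1, C8 and C4 form a ring of six atoms. In the product `[CH2:4]=[CH:8]N[CH:1]=[C:6]1CO1` the nitrogen links C1 and C8 in an open chain, C4 is a methylene end, and C6 is a ring carbon bearing the double bond to C1; beside it stands dihydrogen, `[H][H]`.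

One level throughout, B3LYP-D3(BJ)/def2-SVP, gas phase, geometries and harmonic frequencies included; in this class one molecule passes through the saddle point; each barrier is taken from the minimum at the reactant end of the path. At absolute zero the vibrations still hold energy, the zero-point energy; its change up to the saddle point corrects the electronic barrier. With zero-point energy the barrier of this step reads 73.5 kcal/mol, in electronic energy 79.9 kcal/mol: they differ by the correction, -6.4 kcal/mol. -7.0 kcal/mol is the median correction over 32 of the class's steps, and -7.8 kcal/mol to -5.8 kcal/mol holds four in five of them; the step told here lies inside that range. The rule to carry over: electronic barrier less 7.0 kcal/mol gives the barrier with zero-point energy, within 1.2 kcal/mol for at least four in five counted steps. Applied here the rule yields 72.9 kcal/mol, the calculation 73.5 kcal/mol; that leaves 0.6 kcal/mol, which is inside the margin. This step's electronic barrier is better taken from ωB97M-V/def2-TZVP, which on the same geometries gives 88.5 kcal/mol.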